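`C[C:5]1=[C:3](Br)[CH2:7][S:4](=O)(=O)[CH2:6]1>>C[C:5]([C:3](Br)=[CH2:7])=[CH2:6].O=[S:4]=O`

`C[C:5]1=[C:3](F)[CH2:7][S:4](=O)(=O)[CH2:6]1>>C[C:5]([C:3](F)=[CH2:7])=[CH2:6].O=[S:4]=O`

As drawn, from left to right, either reaction is a cheletropic loss of sulfur dioxide from a 3-sulfolene to a diene.

The single change between the two structures is the group on C3: a bromine atom in the bromo member, a fluorine atom in the fluoro member. Each reactant is a five-membered ring of C3, C5, C6, C7 and S4, with a double bond between C3 and C5, a methyl group on C5, methylene carbons at C6 and C7, and two oxygen atoms on S4. In both reactions C7-S4 and C6-S4 break, which frees S4 with its oxygen atoms. C7-C3 rises to a double bond, C5-C6 rises to a double bond, and C3-C5 drops to a single bond. The changed group stays on C3, which holds neither breaking bond itself: C3 is bonded directly to C7, an end of C7-S4. The products are sulfur dioxide and an open-chain diene carrying the halogen on C3 and the methyl group on C5.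

Every barrier below is an electronic energy at B3LYP-D3(BJ)/def2-SVP; for either member a barrier is the height above the reactant at its lowest located minimum; two barriers that lie 1.0 kcal/mol or less apart count as too close to call; no structure is optimised anew in the solvent model: the geometries are the gas-phase ones.

For the bromo member the barrier in the gas phase is 21.7 kcal/mol, for the fluoro member it is 20.0 kcal/mol: the fluoro member has the lower one, by 1.7 kcal/mol.

In a conductor-like polarizable continuum model of toluene the barrier is 22.5 kcal/mol for the bromo member and 20.6 kcal/mol for the fluoro member: the fluoro member has the lower one, by 1.9 kcal/mol.

Going from the gas phase to the conductor-like model of toluene, the barrier of the bromo member moves by +0.8 kcal/mol, that of the fluoro member by +0.6 kcal/mol; the gap between the two, counted as the fluoro member's barrier less the bromo member's, changes from -1.7 kcal/mol to -1.9 kcal/mol, by 0.2 kcal/mol.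

Across 397 counted pairs of 293 reactions in this class, 0.6 kcal/mol is the median size of a barrier's move and 0.4 kcal/mol that of a gap's; eight of ten gaps move by 0.8 kcal/mol or less; the order that is called in the gas phase, in 225 pairs, stands in the conductor-like model of toluene in 197, is turned round in none and is too close to call in 28; the count holds this pair too.

Where a further pair of the class comes in, the gap in the gas phase stands for the gap in the conductor-like model of toluene, give or take 0.8 kcal/mol in eight cases of ten; a single barrier moves further, though by less than twice as much: 0.6 kcal/mol in the median against 0.4 kcal/mol; how true the continuum model is lies outside these numbers.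

For this pair the gap's move is 0.2 kcal/mol: within the 0.8 kcal/mol of eight in ten; the order of the two holds, with the fluoro member the lower in the gas phase as in the conductor-like model of toluene.

How often such an estimate holds was counted on some computed cases of the class; for further cases it may hold less often.

Outside that comparison, on the same geometries, the more reliable ωB97M-V/def2-TZVP gives gas-phase barriers of 35.8 kcal/mol for the bromo member and 33.9 kcal/mol for the fluoro member.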